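In `N#CC[S:5](=O)CC#N.O=[N+]([O-])c1cccc([C:4](=[O:9])[O:8][OH:7])c1>>N#CC[S:5](=O)(CC#N)=[O:7].O=[N+]([O-])c1cccc([C:4]([OH:9])=[O:8])c1`, S5 carries one oxygen and two methylene ends, each capped by a cyano group, and C4 stands between a benzene ring with a nitro group, a double bond to O9 and a single bond to O8. O8 is joined to O7, and O7 to H7, so a chain runs from C4 through two oxygens to a hydrogen. Partner A is `N#CC[S:5](=O)CC#N`, which bears S5, and partner B is `[O:9]=[C:4]([O:8][OH:7])c1cccc([N+](=O)[O-])c1`, which bears H7, C4, O7, O8 and O9. The step drawn here, read from left to right, is an oxidation of a sulfoxide to a sulfone by a peracid. The barrier is computed for the neutral sulfoxide and the neutral peracid in the gas phase, so it gives no rate, and this step alone does not show how a sulfoxide compares with its sulfide.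

The drawing settles which bonds change. S5-O7 forms and H7-O9 forms; O7-H7 and O7-O8 break. On the carbon, O8-C4 rises to a double bond and C4-O9 drops to a single bond. O7 so moves from partner B to S5, and H7 moves from O7 to O9 within partner B.

What the drawing leaves open is how these changes are arranged in time. Do they belong to one stage or to several? Which of them has moved furthest at the saddle point, and does the shift of H7 keep pace with the shift of O7? Which partner gives electrons, and what does bending each partner into shape cost?

The path has a single stage. Its saddle point has 2.03 Å for S5-O7 and 1.57 Å for H7-O9 and 1.02 Å for O7-H7 and 1.83 Å for O7-O8 at the transition state. The same path opens with an O7-O8 distance of 1.42 Å at the reactant end of the path and an O7-H7 distance of 0.99 Å.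

To compare the bonds on one scale, a measure is needed: by bond order is meant the Wiberg bond order in the IAO basis, by charge the IAO charge, at B3LYP-D3(BJ)/def2-SVP. O7-O8 has made 50% of its change in bond order at the transition state, and S5-O7 has made 35% of its change in bond order. On the side of the hydrogen, H7-O9 has made 17% of its change in bond order, and O7-H7 has made 13% of its change in bond order. Along the path H7-O9 and O7-H7 change together. As for the sequence, along the path S5-O7 lags behind O7-O8, and along the path H7-O9 lags behind O7-O8. The four forming and breaking bonds have made 29% of their change in bond order on average at the transition state, and the saddle point is early.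

Turning to the electrons, partner A has given up 0.42 e of charge at the transition state, and partner B has taken up 0.42 e of charge at the transition state. Within partner A, S5 has a charge of 1.08 e on S5 at the reactant end of the path and a charge of 1.33 e on S5 at the transition state. Within partner B, O8 has a charge of -0.14 e on O8 at the reactant end of the path and a charge of -0.33 e on O8 at the transition state.

How high does this saddle point lie? What follows is enthalpy at ωB97X-D/def2-TZVP on geometries from B3LYP-D3(BJ)/def2-SVP in the gas phase, with each barrier counted from the complex of the two partners, wherever nothing else is named. The calculation gives a barrier of 26.3 kcal/mol at ωB97X-D/def2-TZVP//B3LYP-D3(BJ)/def2-SVP in the gas phase, in enthalpy, above the complex of the two partners.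

What does the bending of the two partners cost? The electronic distortion energy of partner B at B3LYP-D3(BJ)/def2-SVP in the gas phase, 27.4 kcal/mol, is larger than that of partner A, 2.1 kcal/mol. Set against the interaction of the two, the 2.1 kcal/mol of electronic energy to distort partner A, the 27.4 kcal/mol of electronic energy to distort partner B and the electronic interaction energy of -18.6 kcal/mol between them add up to the barrier of 10.9 kcal/mol in electronic energy above the separated molecules at B3LYP-D3(BJ)/def2-SVP in the gas phase.

Where does the step end? The path closes with a -72.7 kcal/mol reaction energy at ωB97X-D/def2-TZVP//B3LYP-D3(BJ)/def2-SVP in the gas phase, in enthalpy, between the minima at the two ends of the path.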